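The azine `C[c:10]1[n:11][n:3][cH:4][n:1][n:8]1` carries a methyl group on C10 and a hydrogen on C4, and the alkyne `c1csc([C:5]#[CH:6])c1` carries a thiophene ring on C5 and a hydrogen on C6. The step as drawn is `C[c:10]1[n:11][n:3][cH:4][n:1][n:8]1.c1csc([C:5]#[CH:6])c1>>C[C@:10]12[N:11]=[N:3][C@H:4]([N:1]=[N:8]1)[C:5](c1cccs1)=[CH:6]2`. The step drawn here, read from left to right, is a Diels-Alder reaction of an azine with an alkyne. The azine is a six-membered ring of four nitrogen atoms and two carbon atoms. Within that ring, C10 stands between N8 and N11, C4 stands between N1 and N3, and the nitrogen atoms are bonded in the pairs N11-N3 and N8-N1. In the alkyne, C6 is the terminal carbon, and C5 is bonded to the thiophene carbon next to sulfur. The product `C[C@:10]12[N:11]=[N:3][C@H:4]([N:1]=[N:8]1)[C:5](c1cccs1)=[CH:6]2` is bicyclic: C10 and C4 are its bridgeheads, linked by three bridges of two atoms each, N11-N3, N8-N1 and C6-C5. Two bonds form and none breaks: the methyl-bearing carbon C10 joins the terminal carbon C6 in the new bond C10-C6, and the hydrogen-bearing carbon C4 joins the thiophene-bearing carbon C5 in the new bond C4-C5. N11-N3 rises to a double bond, and N8-N1 rises to a double bond. C10-N11, C10-N8, N3-C4 and N1-C4 each drop to a single bond. C6-C5 is a triple bond in the alkyne and a double bond in the product. The product drawing assigns a configuration at both bridgeheads. Electronic energies in the gas phase are used throughout; one set of geometries, optimised at B3LYP-D3(BJ)/def2-SVP, serves both levels; reaction energies are differences between the separate, relaxed molecules of the two sides. This step's reaction energy reads -40.4 kcal/mol at B3LYP-D3(BJ)/def2-SVP and -35.4 kcal/mol at B3LYP-D3(BJ)/def2-TZVP; that is a shift of +5.0 kcal/mol. Within the class, over 182 counted steps, the shift has a median of +5.2 kcal/mol, eight of ten from +4.1 kcal/mol to +6.1 kcal/mol; among those counted, this step lies inside that span. As to a further step of the class, add 5.2 kcal/mol to the value at B3LYP-D3(BJ)/def2-SVP, and the result estimates that step's reaction energy at B3LYP-D3(BJ)/def2-TZVP, with a margin of 1.1 kcal/mol, as far as that span reaches from the median; it is the shift's spread that the margin measures: how near either level comes to the true value is another matter. Applied to this step, the rule turns -40.4 kcal/mol into -35.2 kcal/mol (plus 5.2 kcal/mol), against -35.4 kcal/mol at B3LYP-D3(BJ)/def2-TZVP, 0.2 kcal/mol away, inside the margin; without the median shift the two values lie 5.0 kcal/mol apart.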